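`N/[CH:3]=[C:8](\N)[C@H:9](O)[CH:2]=O`

Notes to self on the shift of the aldehyde group. Bonds to make and break: C2-C3 forms, C9-C2 breaks. That is the whole of it as far as connectivity goes. Labelled reaction for reference: `N/[CH:3]=[C:8](\N)[C@H:9](O)[CH:2]=O>>N[C@H:3]([CH:2]=O)/[C:8](N)=[CH:9]\O`.

Reading the reactant `N/[CH:3]=[C:8](\N)[C@H:9](O)[CH:2]=O`: C2 is the aldehyde carbon and it hangs on C9, the carbon that also carries the hydroxyl group. C9 is joined to C8, which carries an amino group and is drawn with a double bond to C3. C3 carries the other amino group and one hydrogen. In the product `N[C@H:3]([CH:2]=O)/[C:8](N)=[CH:9]\O` the aldehyde carbon sits on C3, and the double bond is drawn between C8 and C9. So C9-C8 rises to a double bond and C8-C3 drops to a single bond. The chain C3, C8, C9 stays connected throughout, and C2 moves from one end of it to the other. The reacting atoms C2, C3, C8 and C9 form a ring of four atoms at the transition state.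

Questions to carry along the path. Where in the stretch of bond changes does the transition state lie? Does C2 let go of C9 while it takes hold of C3, or does one of the two events run in front of the other? How high is the climb?

Two conventions, so I do not trip over them when I reread this. On bond orders: bond orders are Wiberg bond orders in the IAO basis. On energies: unless something else is named, an energy here is an electronic energy at B3LYP-D3(BJ)/def2-SVP in the gas phase, and a barrier is counted from the minimum at the reactant end of the path.

Start near the reactant end and look at C2, at its distance to the carbon it is leaving and to the carbon it is heading for: at 24% of the stretch of the path in which the bonds change the electronic energy at B3LYP-D3(BJ)/def2-SVP in the gas phase is 32.0 kcal/mol above the minimum at the reactant end of the path, with C2-C3 at 2.10 Å (bond order 0.25), C9-C2 at 1.57 Å (0.89).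

Next thing to look for is the top of the path. As computed, the transition state lies at 47% of the stretch of the path in which the bonds change. By the extent of bond change, judged by how far the bond changes have come, the transition state is central. For the height, the path's own level has a 45.8 kcal/mol barrier in electronic energy above the minimum at the reactant end of the path at B3LYP-D3(BJ)/def2-SVP in the gas phase. The single point on the same geometry comes out as a 47.0 kcal/mol barrier in electronic energy above the minimum at the reactant end of the path at ωB97M-V/def2-TZVP//B3LYP-D3(BJ)/def2-SVP in the gas phase.

Now the question of sequence for the two bonds at C2. In the calculation, along the path C9-C2 lags behind C2-C3.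

Finally, go close to the product end and check the same two distances at C2 again, plus where the energy stands: at 97% of the stretch of the path in which the bonds change the electronic energy at B3LYP-D3(BJ)/def2-SVP in the gas phase is 15.0 kcal/mol above the minimum at the reactant end of the path, with C2-C3 at 1.52 Å (bond order 0.94), C9-C2 at 2.51 Å (0.11).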